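Trust nothing yet but the drawing. In `O=[C:7]=[C:3](F)F`, C3 bears two fluorines and is double-bonded to C7, and C7 bears the oxygen. In `C[Si](C)(C)[C:4]#[CH:8]`, C4 bears the trimethylsilyl group and C8 bears a hydrogen, with a triple bond between them. The reaction as drawn is `O=[C:7]=[C:3](F)F.C[Si](C)(C)[C:4]#[CH:8]>>C[Si](C)(C)[C:4]1=[CH:8][C:7](=O)[C:3]1(F)F`. As drawn, from left to right, this step is a [2+2] cycloaddition of a ketene with an alkyne to a cyclobutenone. The drawing gives C3-C4 and C7-C8 as new bonds. The ring of `C[Si](C)(C)C1=CC(=O)C1(F)F` has four atoms.

Which of the new bonds should come first, and at what cost? From the structures, one would expect C7-C8 to form first, because C7 should be the electrophilic site and should stand free of encumbrance. The forecaster thought that C3-C4 would close later, since C3 would carry its two fluorines toward a C4 shielded by the silyl group. The forecaster judged that the leading bond would be advanced and the lagging one still early, and it concluded that the transition state would be central overall. The forecaster pictured one transition state with two bonds forming in distinct phases, and it concluded that the step would run in two stages. The forecaster reasoned that fluorine would make the ketene less reactive (a mistake, since fluorine makes a ketene more reactive) and that the silyl group would add a cost, so it expected both partners to push the barrier up.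

Those are expectations, and a sceptic asks for energies and bond orders. Energies first need a convention: energies are given in electronic energy at B3LYP-D3(BJ)/def2-SVP in the gas phase, unless something else is named, and a barrier is counted from the complex of the two partners. Bond orders need one too: by bond order is meant the Wiberg bond order in the IAO basis.

Where on the path does the transition state lie? The transition state comes at 17% of the stretch of the path in which the bonds change. And how far apart are the atoms of C7-C8 and C3-C4 at that spot? At 17% of the stretch of the path in which the bonds change the electronic energy at B3LYP-D3(BJ)/def2-SVP in the gas phase is 5.8 kcal/mol above the complex of the two partners, with C3-C4 at 2.76 Å (bond order 0.08), C7-C8 at 1.99 Å (0.33). Which of the two has moved further? At the transition state, C7-C8 is further along than C3-C4. The blind forecast that the transition state would be central does not hold: the two forming bonds have made 20% of their change in bond order at the transition state, on average: by that measure (under 40% early, over 60% late) it is early; where it lies on the way, in per cent of the stretch, is another measure.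

How high is that saddle point? The calculation gives a barrier in electronic energy above the complex of the two partners at ωB97M-V/def2-TZVP//B3LYP-D3(BJ)/def2-SVP in the gas phase that comes to 8.2 kcal/mol. Beside it stands a barrier in electronic energy above the complex of the two partners at B3LYP-D3(BJ)/def2-SVP in the gas phase that comes to 5.8 kcal/mol. The blind forecast of 22.0 kcal/mol for the barrier in electronic energy above the complex of the two partners at B3LYP-D3(BJ)/def2-SVP in the gas phase was 16.2 kcal/mol too high.

Do the two bonds change together, or one after the other? C7-C8 is half changed at 23% of the stretch of the path in which the bonds change, and C3-C4 is half changed at 66% of that stretch. The blind forecast that C7-C8 would change before C3-C4 along the path holds: along the path C3-C4 lags behind C7-C8. And does an intermediate stand between the two changes? The forecast that the path would run in two stages holds: the path runs in two stages through a single transition state, with no minimum between them.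

What has become of C3-C4 near the close of the stretch? At 99% of the stretch of the path in which the bonds change the electronic energy at B3LYP-D3(BJ)/def2-SVP in the gas phase is 36.5 kcal/mol below the complex of the two partners, with C3-C4 at 1.65 Å (bond order 0.88), C7-C8 at 1.49 Å (1.01). The point at 99% of that stretch is not the path's end: its energy stands 26.2 kcal/mol above the minimum at the product end of the path. The step carries a reaction energy of -62.7 kcal/mol in electronic energy between the minima at the two ends of the path at B3LYP-D3(BJ)/def2-SVP in the gas phase.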